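The reactant end of the path holds two partners: a six-membered ring with three nitrogen atoms and a methyl group, and a terminal alkyne with a tert-butyl group. The step as drawn is `C[c:4]1nc[cH:8][n:7][n:5]1.CC(C)(C)[C:9]#[CH:2]>>CC(C)(C)[c:9]1[cH:8]cn[c:4](C)[cH:2]1.[N:7]#[N:5]`. The step drawn here, read from left to right, is a Diels-Alder reaction of a triazine or pyridazine with an alkyne in which dinitrogen leaves in the same kinetic step. From the saddle point the path followed at this level leads down to the aromatic ring and dinitrogen and passes the bicyclic adduct's geometry without stopping at a minimum.

In the ring, C4 carries the methyl group and is bonded to N5, C8 carries a hydrogen atom and is bonded to N7, and N5 and N7 are bonded to each other. In the alkyne, C2 is the terminal carbon with its hydrogen atom, and C9 carries the tert-butyl group. Two bonds form, C4-C2 and C8-C9, and two break, C4-N5 and N7-C8. N5 and N7 leave as dinitrogen, and the two alkyne carbons become part of a new six-membered ring with one nitrogen atom. In that ring C2 stands between C4 and C9, so the methyl group and the tert-butyl group sit on the two neighbours of C2.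

Three matters stay open: where the transition state lies on the path, how high it stands, and in what order the four bonds change. For the numbers that come next, energies are given in electronic energy at B3LYP-D3(BJ)/def2-SVP in the gas phase and a barrier is counted from the complex of the two partners, unless something else is named. For the bonds, charges are IAO charges and bond orders are Wiberg bond orders in the IAO basis.

Where does the transition state lie on the stretch of the path in which the bonds change? 15% of the stretch of the path in which the bonds change lies before the transition state. How far have the bond changes come there? Judged by how far the bond changes have come at the transition state, 20% on average (under 40% early, over 60% late), the transition state is early; the per cent of the stretch says where it lies on the way, which is another measure. Within the ring, at the transition state, C4-N5 and N7-C8 are about equally far along.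

C4-C2 and C8-C9 are the bonds to read here, next to C4-N5 and N7-C8. The point at 15% of the stretch of the path in which the bonds change has an electronic energy at B3LYP-D3(BJ)/def2-SVP in the gas phase of 28.7 kcal/mol above the complex of the two partners, with 2.14 Å for C4-C2 (bond order 0.36), 2.24 Å for C8-C9 (0.31), 1.39 Å for C4-N5 (1.20), 1.38 Å for N7-C8 (1.27). How high is the barrier? The calculation finds a 28.7 kcal/mol barrier above the complex of the two partners, in electronic energy at B3LYP-D3(BJ)/def2-SVP in the gas phase, placed beside a 29.5 kcal/mol barrier above the complex of the two partners, in electronic energy at ωB97M-V/def2-TZVP//B3LYP-D3(BJ)/def2-SVP in the gas phase.

Seen as a whole, the path runs in two stages through a single transition state, with no minimum between them. Do the four bonds change together or one after the other? Along the path C4-C2 and C8-C9 change together, and along the path C4-N5 and N7-C8 change together. Across the two pairs, along the path C8-C9 changes before C4-N5, and along the path C4-C2 changes before N7-C8. For the new bonds, C4-C2 has made half of its change by 26% of the stretch of the path in which the bonds change, and C8-C9 has made half of its change by 29% of that stretch. For the ring bonds that break, C4-N5 has made half of its change by 69% of that stretch, and N7-C8 has made half of its change by 69% of that stretch.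

The ring bonds C4-N5 and N7-C8 are the ones to look at next. The point at 99% of the stretch of the path in which the bonds change has an electronic energy at B3LYP-D3(BJ)/def2-SVP in the gas phase of 61.7 kcal/mol below the complex of the two partners, with 1.42 Å for C4-C2 (bond order 1.31), 1.41 Å for C8-C9 (1.32), 2.30 Å for C4-N5 (0.09), 2.32 Å for N7-C8 (0.09). From the point at 99% of that stretch the energy has 29.3 kcal/mol yet to fall to the minimum at the product end of the path. The step has a -91.0 kcal/mol reaction energy between the minima at the two ends of the path, in electronic energy at B3LYP-D3(BJ)/def2-SVP in the gas phase.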